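`[Pd+:6](<-[P:5](c1ccccc1)(c1ccccc1)c1ccccc1)(<-[OH:3][B-:2]([c:4]1sccc1)(O)O)[c:1]1cc(Sc2ccc(NC(C)=O)cc2)sc1S(N)(=O)=O`

Both sides of the step keep the thiophene on Pd6 through C1, with its sulfonamide on the neighbouring ring carbon and its arylthio arm ending in an acetamide, and both keep P5 on Pd6 and O3 on B2. You asked me one thing: how much does it cost to carry the thienyl ring from boron over to palladium? Start from the drawing: `[Pd+:6](<-[P:5](c1ccccc1)(c1ccccc1)c1ccccc1)(<-[OH:3][B-:2]([c:4]1sccc1)(O)O)[c:1]1cc(Sc2ccc(NC(C)=O)cc2)sc1S(N)(=O)=O>>[Pd:6](<-[P:5](c1ccccc1)(c1ccccc1)c1ccccc1)([c:4]1cccs1)([c:1]1c(S(=O)(N)=O)sc(Sc2ccc(cc2)NC(C)=O)c1)<-[OH:3][B:2](O)O`. What happens here is a transmetalation from boron to palladium. P5 belongs to triphenylphosphine. At the start Pd6 wears a plus charge and holds P5, C1 and O3, while B2 wears a minus charge and holds the thienyl ring through C4, along with O3 and its hydroxyl partners. The drawing leaves it out, but C4 bridges B2 and Pd6 from the start. Both geometries and energies come from a neural network potential, OrbMol v2.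

The forecaster read the start as a neutral zwitterion, the positive charge on palladium and the negative charge on the tetrahedral borate, joined through O3. Since C4 already leaned on Pd6, the forecaster judged that much of the reorganisation had been paid for, leaving mainly a shift of the electron pair of the C4-B2 bond onto the metal through the compact ring of Pd6, O3, B2 and C4. An electron-rich thienyl carbon and a good borate donor pointed to an easy transfer, with some cost from ring strain and from the bulk of the phosphine against the sulfonamide-bearing thiophene. The collapse of charge separation, a boron relaxing to a planar, neutral trihydroxy centre and a strong new carbon bond on palladium all argued for a clearly exothermic step. That gain was tempered, the forecaster reasoned, by the boron acid staying only weakly held through O3 opposite the strongly donating C1, and by a carbon set opposite phosphine. At the transition state the forecaster pictured the bond from Pd6 to C4 as almost complete, the carbon being close from the start, while the C4-B2 bond was merely stretched, an early-to-middle stage of the departure from boron, with the thienyl carbon bridging both centres.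

Here is what the calculation gave, geometry first. The potential mimics ωB97M-V/def2-TZVPD. The bond Pd6-C4 is completed, and C4-B2 is lost. At the outset Pd6-C4 is 2.32 Å, at the top 2.15 Å, at the finish 2.04 Å; at the outset C4-B2 is 1.66 Å, at the top 1.93 Å. For the forming bond at the transition state the guess, 2.15 Å, equals what was computed. The forecast of 1.88 Å for the breaking bond at the transition state proved 0.05 Å too short. At the top C4 stands opposite P5, and O3 opposite C1. Follow the angles round the metal next. The angle C4-Pd6-O3 reads 77° at the top, against 70° at the outset and 91° at the finish, and the angle P5-Pd6-C4 goes from 166° at the top to 177° at the finish. At the outset Pd6-P5 is 2.25 Å, at the top 2.28 Å, at the finish 2.34 Å. B2-O3 reads 1.49 Å at the top, against 1.54 Å at the outset and 1.39 Å at the finish.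

Now for the cost you asked about. Barriers start from the starting form, as gas-phase electronic energy, if nothing else is said. The answer is a climb of 6.5 kcal/mol in electronic energy to the saddle point, and this step carries a barrier of 4.8 kcal/mol in free energy at 298 K, low modes treated after Grimme. The path started from a single initial conformer. The guess of 10.0 kcal/mol for the barrier in electronic energy came out 3.5 kcal/mol too high. The step ends 14.1 kcal/mol below its start in electronic energy, which leaves a return barrier of 20.6 kcal/mol in electronic energy. The guess of -14.0 kcal/mol for end minus start in electronic energy lay 0.1 kcal/mol too high. In free energy at 298 K the end lies at -14.9 kcal/mol against the start. No further arrangement of the groups round palladium was computed.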